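`C[N+:9](=[CH2:8])[N-:4]C(=O)C(F)(F)F.C[C:1]#[C:6]C(F)(F)F`

Both reactions start from the same molecule, `C=[N+](C)[N-]C(=O)C(F)(F)F`, with its labelled form `C[N+:9](=[CH2:8])[N-:4]C(=O)C(F)(F)F`. In it, N9 carries a methyl group and the formal positive charge, C8 is the methylene end, and N4 carries the formal negative charge and the trifluoroacetyl group. The second molecule in both cases has a triple bond between C1 and C6, and C1 bears a methyl group in each. Two bonds form in each reaction, C8-C1 and N4-C6, and C8-N9 drops to a single bond while C1-C6 drops to a double bond. Each product holds a five-membered ring.

One group differs. With the trifluoromethyl group the reaction is `C[N+:9](=[CH2:8])[N-:4]C(=O)C(F)(F)F.C[C:1]#[C:6]C(F)(F)F>>C[N:9]1[CH2:8][C:1](C)=[C:6](C(F)(F)F)[N:4]1C(=O)C(F)(F)F`, and with the methylthio group it is `C[N+:9](=[CH2:8])[N-:4]C(=O)C(F)(F)F.CS[C:6]#[C:1]C>>CS[C:6]1=[C:1](C)[CH2:8][N:9](C)[N:4]1C(=O)C(F)(F)F`. The varied group stands on C6, directly on an atom that gains a bond. What does this exchange do to the barrier? Does its reach end at N4-C6, or does it extend to C8-C1 at the other end of the triple bond? Where does charge sit as the bonds form?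

For the energies, the setting, unless another is named: electronic energy, ωB97M-V/def2-TZVP//B3LYP-D3(BJ)/def2-SVP, the gas phase, with a barrier measured from the separated molecules. In the calculation, from the trifluoromethyl member to the methylthio member the barrier in electronic energy above the separated molecules at ωB97M-V/def2-TZVP//B3LYP-D3(BJ)/def2-SVP in the gas phase goes down by 3.8 kcal/mol, from 17.1 kcal/mol to 13.3 kcal/mol.

Now the two saddle points, for which bond orders are Wiberg bond orders in the IAO basis and charges are IAO charges, at B3LYP-D3(BJ)/def2-SVP. The group stands on C6. How long is N4-C6 in each member? N4-C6 at the transition state of the methylthio member, 2.90 Å, is longer than that bond at the transition state of the trifluoromethyl member, 2.36 Å. And what of C8-C1, two atoms away from the group? C8-C1 at the transition state of the methylthio member, 2.00 Å, is shorter than that bond at the transition state of the trifluoromethyl member, 2.15 Å. Which bond has come further within the methylthio member? At the transition state of the methylthio member, C8-C1 is further along than N4-C6. As for where the saddle points lie on the path, the transition state is early in both members.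

The charges come next, beginning at the carbon that bears the varied group: the charge on C6 at the transition state of the methylthio member, -0.18 e, is more negative than that at the transition state of the trifluoromethyl member, -0.08 e. At its neighbour in the triple bond, the charge on C1 at the transition state of the trifluoromethyl member, -0.02 e, is more positive than that at the transition state of the methylthio member, -0.06 e.

Where does the step end? In the calculation, the reaction energy in electronic energy between the separate, relaxed molecules of the two sides at ωB97M-V/def2-TZVP//B3LYP-D3(BJ)/def2-SVP in the gas phase for the trifluoromethyl member, -57.3 kcal/mol, and that for the methylthio member, -56.9 kcal/mol, are about the same. The barriers also appear at the level of the geometries, where the barrier in electronic energy above the separated molecules at B3LYP-D3(BJ)/def2-SVP in the gas phase for the trifluoromethyl member, 10.9 kcal/mol, is higher than that for the methylthio member, 6.1 kcal/mol.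

One reacting atom remains, the nitrogen that receives the new bond at C6. The charge on N4 at the transition state of the methylthio member, -0.39 e, is more negative than that at the transition state of the trifluoromethyl member, -0.31 e. Does the charge on N4 go along with the barrier in this pair?

In this pair the lower barrier in electronic energy above the separated molecules at ωB97M-V/def2-TZVP//B3LYP-D3(BJ)/def2-SVP in the gas phase goes with the more negative charge on N4 at the transition state.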